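Note to self, reading the drawing `CC[C@:3]1(C)[CH2:6][C:8](=O)[CH2:5]1>>CC[C:3](C)=[CH2:5].O=[C:8]=[CH2:6]`: C3 is a quaternary ring carbon bearing a methyl and an ethyl group, C8 is the carbonyl carbon, and C5 and C6 are the two ring methylene carbons. The step drawn here, read from left to right, is a [2+2] cycloreversion of a cyclobutanone to a ketene and an alkene. On the left stands one molecule, the cyclobutanone `CC[C:3]1(C)[CH2:6][C:8](=O)[CH2:5]1`, a four-membered carbon ring with a ketone in it. On the right stand two molecules, the alkene `[CH2:5]=[C:3](C)CC` and the ketene `[CH2:6]=[C:8]=O`. C6-C3 breaks and C5-C8 breaks, and these are opposite sides of the ring. No bond appears between two atoms that were unbonded in the ring. C3-C5 rises to a double bond, the one in the alkene, with C5 as its methylene end. C6-C8 rises to a double bond as well, the one in the ketene, where C8 also holds the oxygen by a double bond. The two methylene carbons end up in different products: C5 in the alkene, C6 in the ketene. Neither product holds a ring. Geometries, harmonic frequencies and energies are all computed at B3LYP-D3(BJ)/def2-SVP in the gas phase; each reaction energy is the difference between the separate, relaxed molecules of the two sides: what the product side has, less what the reactant side has; throughout this class one molecule becomes two. The electronic reaction energy of this step, 25.4 kcal/mol, becomes 20.8 kcal/mol with zero-point energy: the correction amounts to -4.6 kcal/mol. Every vibration keeps some energy even at absolute zero, its zero-point energy; one molecule ends as two, so some vibrations have turned into free motion, and the product side holds less zero-point energy. Over 8,144 computed steps of every class in which one molecule becomes two (up to 24 non-hydrogen atoms), the corrections centre on a median of -3.8 kcal/mol, with four in five between -5.0 kcal/mol and -2.4 kcal/mol; where no class is known, take 3.8 kcal/mol off the electronic reaction energy and keep a margin of 1.4 kcal/mol. For the 53 steps counted in this class alone the correction has a median of -4.6 kcal/mol and spans -5.0 kcal/mol to -4.4 kcal/mol in four cases of five; this step's own correction lies inside that range. On a further step of the class the estimate of the reaction energy with zero-point energy is its electronic reaction energy less 4.6 kcal/mol, give or take 0.4 kcal/mol, as far as that range reaches from the median; it is the correction's spread that the margin measures: how accurate the reaction energy is at this level is another matter. On this step, by the count of molecules alone, 25.4 kcal/mol less 3.8 kcal/mol gives 21.6 kcal/mol, 0.8 kcal/mol from the computed 20.8 kcal/mol: inside the count's margin of 1.4 kcal/mol. With the class's median, 25.4 kcal/mol less 4.6 kcal/mol, the estimate for this step, 20.8 kcal/mol, meets the computed value to the tenth; here the class's rule comes nearer.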